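`Fc1c(F)c(F)c(/[N:8]=[CH:7]/[CH:1]=[N+:6]=[N-:2])c(F)c1F`

In the reactant, a pentafluorophenyl group sits on the imine nitrogen N8: one carbon of that benzene ring is bonded to N8, and each of the other five ring carbons bears a fluorine atom. N8 carries a double bond to C7, which bears one hydrogen and is joined to C1. C1 bears one hydrogen and the diazo group, whose inner nitrogen N6 has a formal positive charge and whose terminal nitrogen N2 has a formal negative charge. The reaction as drawn is `Fc1c(F)c(F)c(/[N:8]=[CH:7]/[CH:1]=[N+:6]=[N-:2])c(F)c1F>>Fc1c(F)c(F)c(-[n:8]2[n:2][n:6][cH:1][cH:7]2)c(F)c1F`. As drawn, from left to right, this step is a ring closure of an alpha-diazoimine to a 1,2,3-triazole.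

The product, `Fc1c(F)c(F)c(-[n:8]2[cH:7][cH:1][n:6][n:2]2)c(F)c1F`, is the triazole with the pentafluorophenyl group on the ring nitrogen N8. Its five-membered ring holds three adjacent nitrogen atoms and two adjacent carbon atoms. From N8, the ring runs through N2, N6, C1 and C7 and back to N8. The new bond is N8-N2, which joins the imine nitrogen to the terminal diazo nitrogen. The drawing shows no link between two atoms lost outright. N8-C7 and C1-N6 drop to single bonds, and C7-C1 rises to a double bond. In the product, N8 has three neighbours: the carbon of the pentafluorophenyl group, C7 and N2. N2 has two neighbours, N6 and N8. The product carries no formal charges.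

All energies are electronic energies in the gas phase; the geometries come from B3LYP-D3(BJ)/def2-SVP and stay the same at both levels; each reaction energy is taken between the reactant and the product, each at its lowest located minimum. The reaction energy of this step is -14.4 kcal/mol at M06-2X/def2-TZVP, -17.5 kcal/mol at ωB97M-V/def2-TZVP: the reaction energy shifts by -3.1 kcal/mol. Among the 92 steps counted for this class, shifts run from -2.9 kcal/mol to -1.8 kcal/mol in eight cases of ten, with a median of -2.4 kcal/mol; this step is among those counted and lies under that span. On a further step of the class, the reaction energy at ωB97M-V/def2-TZVP is estimated as the one at M06-2X/def2-TZVP less 2.4 kcal/mol, usually to within 0.6 kcal/mol, as far as that span reaches from the median; it is the shift's spread that the margin measures: how near either level comes to the true value is another matter. Applied to this step, the rule turns -14.4 kcal/mol into -16.8 kcal/mol (less 2.4 kcal/mol), against -17.5 kcal/mol at ωB97M-V/def2-TZVP; the two values lie 0.7 kcal/mol apart, outside the margin.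

How often such an estimate holds was counted on some computed cases of the class; for further cases it may hold less often.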